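Notes to self on this step, structures first. As drawn: `c1cc(ccc1C)-c1ccc(o1)CN1C2(CCN(C([CH2:1][Cl:4])=O)CC2)SCC1=O.CNC([C@H](C[S-:8])NC(=O)C)=O>>C1SC2(N(C1=O)Cc1ccc(-c3ccc(cc3)C)o1)CCN(CC2)C(=O)[CH2:1][S:8]C[C@@H](C(NC)=O)NC(C)=O.[Cl-:4]`

C1 is a methylene carbon bearing Cl4 and two hydrogens, and its remaining neighbour is an amide carbonyl carbon. That amide nitrogen belongs to a six-membered ring, which shares one carbon with a five-membered ring holding a sulfur, a nitrogen and a carbonyl group. The nitrogen of the five-membered ring carries a methylene link out to a furan ring with a methylphenyl group on it. This whole molecule is the substrate.

The other partner is the cysteine thiolate. S8 bears the formal negative charge and sits on a methylene carbon, which is attached to the stereocentre. That stereocentre carries an acetylated nitrogen and a methylamide group.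

Comparing the two sides, C1-S8 forms and C1-Cl4 breaks, and chloride is set free as an anion. No other bond changes.

The change drawn is a displacement of chloride from a chloroacetamide by a thiolate.

One definition for these notes: GFN2-xTB yielded charges and Wiberg bond orders.

Open questions. How long are the two reacting bonds at the transition state, and what are their bond orders? Where does S8 stand relative to Cl4 around C1? Which way does charge go between the two molecules? How high does the barrier lie?

Lengths come first. The optimised transition state has C1-S8 measuring 2.54 Å and C1-Cl4 at 2.16 Å at the saddle point. Beside these numbers stand a C1-Cl4 distance of 1.80 Å at the path's reactant end and a C1-S8 distance of 1.82 Å at the path's product end.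

Now the bond orders. The calculation assigns a bond order of 0.35 for C1-S8 at the saddle and a bond order of 0.52 for C1-Cl4.

On the arrangement around C1, the computed geometry has S8-C1-Cl4 at 174° in the transition structure.

For the charge question, the answer comes in two parts: the cysteine thiolate has given up charge at the transition state, and the substrate has taken up charge at the saddle point.

The energy question remains.

Both geometries and energies come from OrbMol v2 (a neural network potential).

On energies, the scale is gas-phase free energy (low modes after Grimme, 298 K, 1 atm), from the two partners' complex, save where noted.

For this step the calculation shows an 11.5 kcal/mol barrier. The barrier rests on a single starting conformer. The potential approximates ωB97M-V in def2-TZVPD.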